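I start with the drawn structures. The ylide is `C/[N+:7]([CH2-:9])=[CH:2]\C#N`. N7 carries a methyl group and a formal positive charge. On one side of it sits C9, a bare methylene end with the formal negative charge. On the other side sits C2, which bears the cyano group. The alkene is `C[CH:5]=[CH2:3]`. C5 holds a methyl group, and C3 is an unsubstituted methylene end.

Now the bonds. C2-C5 forms. C9-C3 forms. C5-C3 drops to a single bond, and so does N7-C2. The product `C[C@H]1CCN(C)[C@H]1C#N` is a five-membered ring. In it the methyl-bearing carbon stands next to the cyano-bearing carbon. The reacting atoms form a ring of five atoms at the saddle point, and its shape is endo.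

How high is the climb? The forecaster reasoned that the cyano group would steady the ylide and dampen its reactivity. It thought that an alkene without any activating group should be a poor partner. It expected the neighbouring methyl and cyano groups to add some cost. The forecaster concluded that the barrier should sit above that of an activated alkene yet stay accessible. For the reaction energy, the forecaster argued that trading two pi bonds for two sigma bonds and ending the charge separation should release much energy.

I need a convention before any value: unless something else is named, an energy here is an electronic energy at ωB97M-V/def2-TZVP on geometries from B3LYP-D3(BJ)/def2-SVP in the gas phase, and a barrier is counted from the separated molecules. With that fixed, the calculation finds a 3.1 kcal/mol barrier in electronic energy above the separated molecules at ωB97M-V/def2-TZVP//B3LYP-D3(BJ)/def2-SVP in the gas phase. On the climb: the blind forecast of 15.0 kcal/mol for the barrier in electronic energy above the separated molecules at ωB97M-V/def2-TZVP//B3LYP-D3(BJ)/def2-SVP in the gas phase was 11.9 kcal/mol too high. The two sides are linked by a reaction energy of -63.6 kcal/mol in electronic energy between the separate, relaxed molecules of the two sides at ωB97M-V/def2-TZVP//B3LYP-D3(BJ)/def2-SVP in the gas phase. The blind forecast of -46.0 kcal/mol for the reaction energy in electronic energy between the separate, relaxed molecules of the two sides at ωB97M-V/def2-TZVP//B3LYP-D3(BJ)/def2-SVP in the gas phase was 17.6 kcal/mol too high.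

I keep the saddle point and change the level. Side by side, on the geometries optimised at B3LYP-D3(BJ)/def2-SVP, the saddle point's and those of the minima on both sides, the barrier in electronic energy above the separated molecules in the gas phase comes to -0.3 kcal/mol at B3LYP-D3(BJ)/def2-SVP, -1.5 kcal/mol at PBE0-D3(BJ)/def2-SVP, 0.8 kcal/mol at PBE0-D3(BJ)/def2-TZVP and 3.1 kcal/mol at ωB97M-V/def2-TZVP. I take the shifts one at a time. Set against B3LYP-D3(BJ)/def2-SVP, PBE0-D3(BJ)/def2-SVP//B3LYP-D3(BJ)/def2-SVP lowers the barrier, counted from the separated molecules, by 1.2 kcal/mol, both in electronic energy in the gas phase. Set against B3LYP-D3(BJ)/def2-SVP, PBE0-D3(BJ)/def2-TZVP//B3LYP-D3(BJ)/def2-SVP raises the barrier, counted from the separated molecules, by 1.1 kcal/mol, both in electronic energy in the gas phase. The medium comes next. Going from the gas phase to a conductor-like polarizable continuum model of toluene at B3LYP-D3(BJ)/def2-SVP, in electronic energy, raises the barrier, counted from the separated molecules, by 1.4 kcal/mol. Going from the gas phase to a conductor-like polarizable continuum model of acetonitrile at B3LYP-D3(BJ)/def2-SVP, in electronic energy, raises the barrier, counted from the separated molecules, by 2.6 kcal/mol.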